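`C1CC1[N+:4](=[CH2:5])[O-:6].COC[C:8]#[CH:7]>>COC[C:8]1=[CH:7][CH2:5][N:4](C2CC2)[O:6]1`

`COC(=O)C[N+:4](=[CH2:5])[O-:6].COC[C:8]#[CH:7]>>COC[C:8]1=[CH:7][CH2:5][N:4](CC(=O)OC)[O:6]1`

The two reactions shown share their class: either one, taken from left to right as drawn, is a 1,3-dipolar cycloaddition of a nitrone to an alkyne.

The cyclopropyl member and the (methoxycarbonyl)methyl member start from the same alkyne, with its triple bond between C7 and C8, a hydrogen on C7 and a methoxymethyl group on C8. On the left-hand side of each reaction, this alkyne stands beside a nitrone, drawn with the methylene carbon C5 double-bonded to a positively charged N4, and a negatively charged O6 on that same nitrogen. On the right-hand side there is one neutral molecule, with a five-membered ring made of N4, C5, C7, C8 and O6. The right-hand side has two bonds that the left-hand side lacks: C5-C7 and O6-C8. The double bond C5-N4 drops to a single bond, and the triple bond C7-C8 drops to a double bond; no connection between atoms is gone. The one group that changes is the substituent on N4: a cyclopropyl ring, joined through one of its carbons, in the cyclopropyl member, and a methylene carrying a methyl ester in the (methoxycarbonyl)methyl member. On each side of each reaction, that group sits directly on N4, an atom whose bonds change.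

The four numbers rest on the structures optimised at B3LYP-D3(BJ)/def2-SVP; both reaction energies are defined alike: the difference between the separate, relaxed molecules of the two sides, with the left-hand side subtracted; reaction energies are ranked with their signs, the more negative being the lower, and not ranked at 1.0 kcal/mol or less apart; what is compared throughout is the electronic reaction energy in the gas phase.

At B3LYP/def2-SVP, -46.6 kcal/mol is computed as the reaction energy of the cyclopropyl member, -48.1 kcal/mol as that of the (methoxycarbonyl)methyl member; the two differ by 1.5 kcal/mol, with the (methoxycarbonyl)methyl member the lower.

For the reaction energy at B3LYP-D3(BJ)/def2-SVP the calculation returns -52.0 kcal/mol for the cyclopropyl member and -56.3 kcal/mol for the (methoxycarbonyl)methyl member: a difference of 4.3 kcal/mol, and the (methoxycarbonyl)methyl member lies lower.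

The difference, the (methoxycarbonyl)methyl member's reaction energy less the cyclopropyl member's, is itself a reaction energy: that of a formal exchange, the (methoxycarbonyl)methyl member's reaction run forwards and the cyclopropyl member's run backwards.

The cyclopropyl member's reaction energy shifts by -5.4 kcal/mol between B3LYP/def2-SVP and B3LYP-D3(BJ)/def2-SVP; the (methoxycarbonyl)methyl member's shifts by -8.2 kcal/mol; the difference was -1.5 kcal/mol and becomes -4.3 kcal/mol: a change of 2.8 kcal/mol.

For 301 pairs from 307 reactions of the class, by size, reaction energies shift by 6.6 kcal/mol in the median and differences change by 0.6 kcal/mol; eight in ten differences change by no more than 1.3 kcal/mol; 211 pairs can be ranked at B3LYP/def2-SVP, and at B3LYP-D3(BJ)/def2-SVP the ranking is unchanged in 178, reversed in none and lost, as too close, in 33; this pair is part of that count.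

If a further pair from the class is to be judged, estimate the difference at B3LYP-D3(BJ)/def2-SVP by the one at B3LYP/def2-SVP; eight times out of ten the two lie within 1.3 kcal/mol; in 178 of the 211 ranked pairs the lower member stays the same; for a single reaction energy the median shift is 6.6 kcal/mol, two times the difference's 0.6 kcal/mol or more; whether either level is right in itself, these counts do not say.

In this pair the difference changes by 2.8 kcal/mol, outside the rule's 1.3 kcal/mol; the ranking is the same both times: the (methoxycarbonyl)methyl member lies lower at B3LYP/def2-SVP and at B3LYP-D3(BJ)/def2-SVP.

How often such an estimate holds was counted on some computed cases of the class; for further cases it may hold less often.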